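The groups at the reacting atoms can be read from the reaction as drawn, `O=[C:4](/[CH:3]=[CH:1]\[N:7]=[CH2:9])[CH2:6]O>>O=[C-:4]/[CH:3]=[CH:1]\[N+:7](=[CH2:9])[CH2:6]O`. The steps of one class all share one pattern of changing bonds between the same elements; in this step a carbon-nitrogen bond forms and a carbon-carbon bond breaks; the members are steps that start from one molecule, taken from two public data sets and computed anew. Membership goes by the changing bonds and by which of them share an atom, not by what else the molecule bears; the largest member has 10 non-hydrogen atoms. In the reactant, an open chain without a ring, C4 is a ketone carbon: it carries the carbonyl oxygen, the alkene carbon C3 and the hydroxymethyl carbon C6. C6 has two hydrogens and a hydroxyl group beside its bond to C4. C3 and C1 each carry one hydrogen and are joined by a double bond, across which C4 and N7 stand cis. N7 is an imine nitrogen, neutral as drawn, with a single bond to C1 and a double bond to C9, and C9 is a methylene end with two hydrogens. Along the chain, C6 and N7 are separated by C4, C3 and C1. The C6-C4 bond breaks and the C6-N7 bond forms in the same step, so the hydroxymethyl group changes its place from C4 to N7 within one molecule. What is new in the product is the bond from N7 to C6: N7 now bears three carbons, C1, C6 and C9, and a formal positive charge. C4 is left with the carbonyl oxygen, C3 and a formal negative charge. The two barriers are taken from the minimum at the reactant end of the path; one level serves throughout, B3LYP-D3(BJ)/def2-SVP, for geometries and harmonic frequencies too; free energies are for an ideal gas at 1 atm, 298.15 K; in this class one molecule passes through the saddle point. Three terms lead from the electronic barrier to the free energy of activation: zero-point energy, thermal enthalpy, and minus the temperature times the entropy, each as a change. In electronic energy the barrier is 69.4 kcal/mol, in free energy 66.2 kcal/mol: this step's correction comes to -3.2 kcal/mol. Among 250 steps of this class the correction runs from -3.3 kcal/mol to -1.3 kcal/mol in four cases of five, with -2.0 kcal/mol as its median; the step told here lies inside that range. On a further step of the class take 2.0 kcal/mol off the electronic barrier and keep a margin of 1.3 kcal/mol: that held in at least four of five counted steps. For this step the median correction gives 67.4 kcal/mol, the computed barrier 66.2 kcal/mol: a gap of 1.2 kcal/mol, inside the margin. This step's electronic barrier is better taken from ωB97M-V/def2-TZVP, which on the same geometries gives 81.5 kcal/mol.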